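`Cl[C:8]([CH:3]=[CH2:5])=[CH2:1].C[N:6]=[O:7]`

The ring in which the bonds change has six atoms: C1, C8, C3, C5, N6 and O7. The approach here is endo. Whole reaction, for reference: `Cl[C:8]([CH:3]=[CH2:5])=[CH2:1].C[N:6]=[O:7]>>C[N:6]1[CH2:5][CH:3]=[C:8](Cl)[CH2:1][O:7]1`.

Four of those ring atoms are the carbon chain of the diene `Cl[C:8]([CH:3]=[CH2:5])=[CH2:1]`, and it runs C1, C8, C3, C5. As drawn, its double bonds are C8-C1 and C5-C3, with the single bond C3-C8 between them. C1 and C5 are the two methylene ends. C3 carries one hydrogen. C8 carries the chlorine, so the chlorine stands on an inner carbon of the chain, directly bonded to the C1 end.

The other two ring atoms come from nitrosomethane, `C[N:6]=[O:7]`. N6 carries the methyl group and is double-bonded to O7, and O7 has no other substituent.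

Now the changes. C5-N6 forms and C1-O7 forms, and these two new bonds close the ring. C3-C8 rises to a double bond. C5-C3 and C8-C1 each drop to a single bond, and N6-O7 drops to a single bond as well. The carbon-chlorine bond and the methyl group's bond to nitrogen stay as they are.

The product is `C[N:6]1[CH2:5][CH:3]=[C:8](Cl)[CH2:1][O:7]1`, a six-membered ring with nitrogen and oxygen as direct neighbours. Going round it: N6 with its methyl group, the methylene C5, C3 with its hydrogen, C8 with the chlorine, the methylene C1, then O7 and back to N6. The chlorine therefore ends up on an alkene carbon of the ring, with C1 between that carbon and the ring oxygen. The methyl group ends up on the ring nitrogen, next to the ring oxygen.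

34 reactions that we have computed ourselves make up a card of this reaction's class: each, as drawn, a hetero-Diels-Alder reaction of a diene with a heterodienophile, each with a path that joins its two ends; all of them are computed here along the path that takes the endo approach, form pairings other than those of a cyclopentadiene, a furan, butadiene, a 1-substituted open-chain diene or a 2-substituted open-chain diene with an aliphatic aldehyde, and have 7 to 9 non-hydrogen atoms in all. The level is ωB97M-V/def2-TZVP//B3LYP-D3(BJ)/def2-SVP in the gas phase, the energies are electronic, and a barrier counts from the separated molecules. Eight of ten barriers of the card lie between 11.8 kcal/mol and 19.4 kcal/mol; the median is 13.6 kcal/mol. How far such an estimate carries, the members show: left out in turn and given the median of the others, they are missed by 2.8 kcal/mol on the mean; for 59% of them the estimate lies within two kcal/mol. Left out in its turn, this reaction is given 13.6 kcal/mol. Calculated, the barrier is 13.5 kcal/mol. This barrier lies inside the span in which eight of ten of the card's barriers lie. At 0.1 kcal/mol too high, the estimate's miss is smaller than the card's mean error of 2.8 kcal/mol. At the saddle point, for C5-N6 eight of ten of the card's reactions have 1.66 Å to 1.97 Å, the card estimates 1.93 Å, and the calculation gives 1.94 Å; for C1-O7 eight of ten of the card's reactions have 2.06 Å to 2.64 Å, the card estimates 2.56 Å, and the calculation gives 2.59 Å. By how far its bonds have changed, this is an early transition state.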